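`[N-:1]=[N+:4]=[O:6].C[C:7](CC#N)=[CH2:2]>>C[C@:7]1(CC#N)[N:1]=[N:4][O:6][CH2:2]1`

`[N-:1]=[N+:4]=[O:6].COC(OC)[C:7](C)=[CH2:2]>>COC(OC)[C@:7]1(C)[N:1]=[N:4][O:6][CH2:2]1`

Read from left to right, both reactions drawn here are of one class: each is a 1,3-dipolar cycloaddition of nitrous oxide to an alkene.

The single change between the two structures is the group on C7: the cyanomethyl member carries a cyanomethyl group there, a methylene bonded to a cyano group, and the dimethoxymethyl member carries a dimethoxymethyl group, one carbon with a hydrogen and two methoxy groups. Nitrous oxide is the same molecule in both reactions: a chain of three atoms with N4 in the middle, N1 and O6 at the ends, a formal negative charge on N1 and a formal positive charge on N4. Each alkene has a terminal methylene carbon, C2, double-bonded to C7, and C7 also holds a methyl group. Two bonds form in both reactions: O6-C2 joins the oxygen end of the chain to the methylene carbon, and N1-C7 joins the nitrogen end to the substituted carbon. The changed group therefore stands directly on an atom that gains a bond. C2-C7 drops to a single bond, and O6-N4 drops to a single bond. Each product is an uncharged five-membered ring of C7, N1, N4, O6 and C2, in which C7 bears the methyl group and the changed group and C2 is a ring methylene.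

At 1.0 kcal/mol or less a gap counts as too close to call; the zero of both barriers is the separated molecules; one set of geometries, from B3LYP-D3(BJ)/def2-SVP, serves both kinds of energy, and the harmonic frequencies come from there too; the level and the medium stay the same throughout: B3LYP-D3(BJ)/def2-SVP, in the gas phase; a free energy here means 298.15 K and an ideal gas at 1 atm for every molecule; the free energy, unlike the electronic energy, counts that two separate molecules give up free motion to reach one saddle point.

In electronic energy one finds a barrier of 25.1 kcal/mol for the cyanomethyl member and of 22.8 kcal/mol for the dimethoxymethyl member, a gap of 2.3 kcal/mol with the dimethoxymethyl member as the lower.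

For the cyanomethyl member the barrier in free energy is 37.1 kcal/mol, for the dimethoxymethyl member it is 35.1 kcal/mol; between the two lies a gap of 2.0 kcal/mol, the dimethoxymethyl member being the lower.

With the change of the kind of energy the cyanomethyl member's barrier moves by +12.0 kcal/mol and the dimethoxymethyl member's by +12.3 kcal/mol; with its sign, as the dimethoxymethyl member's barrier less the cyanomethyl member's, the gap reads -2.3 kcal/mol and then -2.0 kcal/mol: a move of 0.3 kcal/mol.

With 214 pairs of 201 reactions of this class counted, a single barrier moves by a median of 12.1 kcal/mol, the gap of a pair by a median of 0.3 kcal/mol, signs left aside; eight of ten gaps stay within 0.7 kcal/mol; where the gap is called in electronic energy, in 120 pairs, the order holds in free energy in 103, turns in none and is too close to call in 17; the count takes in this pair too.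

With a further pair of the class in view, the gap in electronic energy carries over to free energy as it is, within 0.7 kcal/mol in eight cases of ten; against a gap's 0.3 kcal/mol, a barrier's own median move is 12.1 kcal/mol: twice as much or more; what is counted is what the change of the kind of energy does to a pair's gap, not the error of the harmonic treatment.

The gap of this pair moves by 0.3 kcal/mol, which lies within the 0.7 kcal/mol that covers eight cases of ten; the pair's order holds: the dimethoxymethyl member has the lower barrier in electronic energy and in free energy.

How often such an estimate holds was counted on some computed cases of the class; for further cases it may hold less often.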